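`COC[N:2]=[N+:4]=[N-:9].c1coc([C:3]#[CH:1])n1>>COC[n:2]1[n:4][n:9][c:3](-c2ncco2)[cH:1]1`

`C=CC[N:2]=[N+:4]=[N-:9].c1coc([C:3]#[CH:1])n1>>C=CC[n:2]1[n:4][n:9][c:3](-c2ncco2)[cH:1]1`

Taken from left to right as drawn, the one reaction is a 1,3-dipolar cycloaddition of an azide to an alkyne and so is the other.

Both reactions start from the same terminal alkyne, whose C1 carries hydrogen and whose C3 carries an oxazole ring through that ring's carbon between nitrogen and oxygen. The other molecule on the left-hand side is an organic azide, a chain of three nitrogens, N2, N4 and N9, with its substituent on N2: methoxymethyl azide in the methoxymethyl member, allyl azide in the allyl member. The right-hand side of each reaction is a single molecule, a triazole whose five-membered ring runs N2, N4, N9, C3, C1. Two bonds form, N2-C1 and N9-C3, and these are the bonds that the left-hand side lacks. The triple bond between C1 and C3 is gone, as are the cumulated double bonds of the azide chain: C1-C3, N2-N4 and N4-N9 are ring bonds on the right-hand side. The one group that is changed is the substituent on N2, methoxymethyl in the methoxymethyl member and allyl in the allyl member. On both sides it is bonded directly to N2, one of the atoms that receives a new bond, through a methylene carbon; the oxygen of the one group and the carbon-carbon double bond of the other stand beyond that carbon.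

What is compared throughout is the electronic reaction energy in the gas phase; one definition serves both members: right-hand side less left-hand side, taken between the separate, relaxed molecules of the two sides; lower means more negative or less positive, and a lower member is named only where the two differ by more than 1.0 kcal/mol; the same structures, those optimised at B3LYP-D3(BJ)/def2-SVP, are used at both levels. At B3LYP/def2-SVP the methoxymethyl member shows a reaction energy of -72.1 kcal/mol, the allyl member one of -73.2 kcal/mol, so that the allyl member lies 1.1 kcal/mol lower. The methoxymethyl member has a reaction energy of -77.5 kcal/mol at B3LYP-D3(BJ)/def2-SVP, the allyl member one of -78.3 kcal/mol: too close to call, the difference being 0.8 kcal/mol. Subtracting the methoxymethyl member's reaction energy from the allyl member's gives the energy of a formal exchange: the allyl member's reaction forwards, the methoxymethyl member's backwards. The shifts from B3LYP/def2-SVP to B3LYP-D3(BJ)/def2-SVP are -5.4 kcal/mol (the methoxymethyl member) and -5.1 kcal/mol (the allyl member); the difference between the two changes by 0.3 kcal/mol, from -1.1 kcal/mol to -0.8 kcal/mol. For this class the count runs over 420 pairs, which draw on 327 reactions: a pair's difference changes by a median of 0.5 kcal/mol, against 6.4 kcal/mol for a reaction energy alone, both as sizes; in eight pairs out of ten the change is 1.0 kcal/mol or less; of 267 pairs with a lower member at B3LYP/def2-SVP, that member is still the lower at B3LYP-D3(BJ)/def2-SVP in 229, the other one in 3, and the call is too close in 35; this pair is part of that count. Looking ahead to the next pair of this class, the difference at B3LYP/def2-SVP serves as the estimate at B3LYP-D3(BJ)/def2-SVP, to within 1.0 kcal/mol eight times out of ten; the ranking is kept in 229 of 267 ranked pairs; one reaction energy alone shifts by 6.4 kcal/mol in the median, at least double the 0.5 kcal/mol of a difference; whether either level is right in itself, these counts do not say. For this pair the rule is off by 0.3 kcal/mol, a miss within the 1.0 kcal/mol that covers eight pairs in ten; the allyl member lies lower at B3LYP/def2-SVP, while at B3LYP-D3(BJ)/def2-SVP no lower member can be named.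

How often such an estimate holds was counted on some computed cases of the class; for further cases it may hold less often.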